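`C[C-:6]([N+:2](C1CC1)=[CH2:8])[CH:10]=[C:9](C)[CH3:5]>>C/[C:6]([N:2](C1CC1)[CH3:8])=[CH:10]/[C:9](C)=[CH2:5]`

`C[C-:6]([N+:2](c1cccnc1)=[CH2:8])[CH:10]=[C:9](C)[CH3:5]>>C/[C:6]([N:2](c1cccnc1)[CH3:8])=[CH:10]/[C:9](C)=[CH2:5]`

The pair shown is made of two reactions of a single class: each time, from left to right as drawn, a [1,6] shift of hydrogen from a methyl group, cis to the dipole on the far carbon of the vinyl group, to the methylene end of a vinyl azomethine ylide, giving an N-methyl-1-aminodiene.

The single change between the two structures is the group on N2: the cyclopropyl member carries a cyclopropyl group there, the 3-pyridyl member a 3-pyridyl group. The left-hand side of each reaction is a vinyl azomethine ylide, with a formal positive charge on N2 and a formal negative charge on C6. On that side, C6 is also joined to C10 and bears a methyl group, and C9 bears a methyl group beside C5, the methyl carbon that holds H5. The right-hand side is an uncharged diene with N2 on its end carbon C6, and C8 is a methyl group on N2. In both members the right-hand side has the new bond H5-C8, and the bond H5-C5 is lost. N2-C8 and C9-C10 each drop to a single bond; C5-C9 and C10-C6 each rise to a double bond. On each side the changed group stands on N2, itself an end of N2-C8, and further off from C10, C9 and C5.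

The same structures, optimised at B3LYP-D3(BJ)/def2-SVP, are used for both kinds of energy, and the harmonic frequencies come from that level; lower means more negative or less positive, and a lower member is named only where the two differ by more than 1.0 kcal/mol; what is compared throughout is the reaction energy at B3LYP-D3(BJ)/def2-SVP in the gas phase; either member's reaction energy is a difference between the reactant and the product, each at its lowest located minimum: right-hand side less left-hand side; each free energy is that of ideal gases at 1 atm and 298.15 K.

In electronic energy the cyclopropyl member shows a reaction energy of -22.6 kcal/mol, the 3-pyridyl member one of -27.1 kcal/mol; the two differ by 4.5 kcal/mol, with the 3-pyridyl member the lower.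

For the reaction energy in free energy the calculation returns -22.1 kcal/mol for the cyclopropyl member and -27.0 kcal/mol for the 3-pyridyl member, so that the 3-pyridyl member lies 4.9 kcal/mol lower.

On paper, the 3-pyridyl member's reaction forwards and the cyclopropyl member's backwards add up to an exchange, whose energy is the 3-pyridyl member's reaction energy less the cyclopropyl member's.

The cyclopropyl member's reaction energy shifts by +0.5 kcal/mol between electronic energy and free energy; the 3-pyridyl member's shifts by +0.1 kcal/mol; the difference was -4.5 kcal/mol and becomes -4.9 kcal/mol: a change of 0.4 kcal/mol.

In this class, where 58 pairs of 63 reactions are counted, the median sizes are 1.4 kcal/mol for the shift of a reaction energy and 0.4 kcal/mol for the change of a difference; in eight pairs out of ten the change stays at 1.4 kcal/mol or less; 51 pairs can be ranked in electronic energy, and in free energy the ranking is unchanged in 48, reversed in none and lost, as too close, in 3; the pairs counted for the class include this pair.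

If a further pair from the class is to be judged, take the difference as it stands in electronic energy and use that value in free energy: eight pairs out of ten stay within 1.4 kcal/mol; the lower member stays the lower in 48 of 51 pairs that can be ranked; for a single reaction energy the median shift is 1.4 kcal/mol: at least twice a difference's 0.4 kcal/mol; agreement between the two settings is counted; the accuracy of the harmonic treatment is a separate matter.

In this pair the difference changes by 0.4 kcal/mol, within the rule's 1.4 kcal/mol; in electronic energy as in free energy, the lower reaction energy belongs to the 3-pyridyl member.

How often such an estimate holds was counted on some computed cases of the class; for further cases it may hold less often.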